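Question: in the step `C[SiH:8](C)[O:3]/[CH:2]=[CH:6]\[C:7](c1ccccc1)=[O:1]>>C[SiH:8](C)[O:1]/[C:7](c1ccccc1)=[CH:6]\[CH:2]=[O:3]`, which bonds change between which labelled atoms, and what stands at each reacting atom?

O1-Si8 forms. O3-Si8 breaks. As drawn, from left to right, this step is a 1,5-shift of a silyl group between the two oxygens of a silyl enol ether of a 1,3-dicarbonyl compound.

In the reactant, a chain of three carbons, C2, C6 and C7, links the two oxygens, and the path O3, C2, C6, C7, O1 counts five atoms. C2 carries one hydrogen, O3 and a double bond to C6. C6 carries one hydrogen and is joined to C7 by a single bond. C7 is the carbon of a ketone: it bears O1 as its double-bonded oxygen, and a phenyl group. As drawn, O3 and C7 stand cis across the double bond between C2 and C6. Si8 bears two methyl groups and one hydrogen beside O3, and these three stay on it through the step. O1 carries no substituent in the reactant.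

Four bonds of the chain change their order in the same step. C7-C6 rises to a double bond, and C2-O3 rises to a double bond. O1-C7 drops to a single bond, and C6-C2 drops to a single bond.

In the product, C7 bears O1, now carrying Si8, along with the phenyl group and a double bond to C6. C2 is now the carbon of an aldehyde, with its hydrogen and O3 as its double-bonded oxygen. As drawn, O1 and C2 stand cis across C7-C6.

The geometries come from B3LYP-D3(BJ)/def2-SVP; the barriers, electronic energies in the gas phase, count from the reactant at its lowest located minimum. From B3LYP-D3(BJ)/def2-SVP to B3LYP-D3(BJ)/def2-TZVP this step's barrier goes from 7.7 kcal/mol to 8.1 kcal/mol: by +0.4 kcal/mol. Of its class 49 steps are computed alike: for them that move has a median of +0.8 kcal/mol, and eight of ten lie between +0.2 kcal/mol and +1.5 kcal/mol: this step lies inside that span. Add the class's median to a barrier at B3LYP-D3(BJ)/def2-SVP: in eight of ten or more of these steps the sum lay within 0.7 kcal/mol of the barrier at B3LYP-D3(BJ)/def2-TZVP; on a next step of the class allow for as much. For this step the sum is 8.5 kcal/mol and the barrier at B3LYP-D3(BJ)/def2-TZVP 8.1 kcal/mol: 0.4 kcal/mol apart, within the allowance.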